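What sits on the reacting atoms? The reaction as drawn is `O=[C:6]1[C@@H:9]2C[C@@H](Cc3ccccc3)[C@@H:3]([CH:5]=[CH:4]2)[O:7]1>>O=[C:6]=[O:7].c1ccc(C[C@@H]2C[CH:9]=[CH:4][CH:5]=[CH:3]2)cc1`. C6 is the carbonyl carbon of an ester bridge: it carries the carbonyl oxygen, the ring oxygen O7 and the ring carbon C9. At the other end of that bridge, O7 is bonded to C3. C3 has the alkene carbon C5 as one neighbour and the carbon with the benzyl group as the other. C9 has the alkene carbon C4 and a methylene group as neighbours, and a double bond joins C4 and C5. The benzyl group stands on neither C3 nor C9. The carbocycle has six members.

Two bonds break, C9-C6 and C3-O7. Carbon dioxide leaves with C6 and O7, and O7-C6 rises to a double bond. In the remaining ring, C9-C4 rises to a double bond, C5-C3 rises to a double bond, and C4-C5 drops to a single bond. The step drawn here, read from left to right, is a retro-Diels-Alder loss of carbon dioxide from the bicyclic adduct of a 2-pyrone and an alkene.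

What does it cost to reach the saddle point, and what does the whole step give back? How far do those answers differ from level to level? The saddle point and the minima on both sides were optimised at B3LYP-D3(BJ)/def2-SVP, and every other level here is a single point on those structures. Here the level is B3LYP-D3(BJ)/def2-SVP in the gas phase, energies are told in electronic energy and a barrier is measured from the reactant at its lowest located minimum, save where something else is named. How high, then, is the saddle point? Level after level on the same structures (the saddle point and the minima on both sides, from B3LYP-D3(BJ)/def2-SVP), the barrier in electronic energy above the reactant at its lowest located minimum in the gas phase reads 32.6 kcal/mol at B3LYP-D3(BJ)/def2-SVP, 32.9 kcal/mol at B3LYP/6-31G(d), 33.8 kcal/mol at B3LYP/def2-SVP, 31.7 kcal/mol at B3LYP-D3(BJ)/6-31G(d), 40.1 kcal/mol at M06-2X/6-311+G(d,p) and 40.0 kcal/mol at ωB97M-V/def2-TZVP.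

What of the two sides themselves? The whole step comes to a -2.8 kcal/mol reaction energy between the separate, relaxed molecules of the two sides, in electronic energy at B3LYP-D3(BJ)/def2-SVP in the gas phase. The first single point brings a -6.7 kcal/mol reaction energy between the separate, relaxed molecules of the two sides, in electronic energy at B3LYP/6-31G(d)//B3LYP-D3(BJ)/def2-SVP in the gas phase. Next stands a -8.4 kcal/mol reaction energy between the separate, relaxed molecules of the two sides, in electronic energy at B3LYP/def2-SVP//B3LYP-D3(BJ)/def2-SVP in the gas phase. The one after that supplies a -1.1 kcal/mol reaction energy between the separate, relaxed molecules of the two sides, in electronic energy at B3LYP-D3(BJ)/6-31G(d)//B3LYP-D3(BJ)/def2-SVP in the gas phase. The calculation then arrives at a -1.7 kcal/mol reaction energy between the separate, relaxed molecules of the two sides, in electronic energy at M06-2X/6-311+G(d,p)//B3LYP-D3(BJ)/def2-SVP in the gas phase. The final entry for this step is a -1.2 kcal/mol reaction energy between the separate, relaxed molecules of the two sides, in electronic energy at ωB97M-V/def2-TZVP//B3LYP-D3(BJ)/def2-SVP in the gas phase.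

How far does each barrier stand from the one at the geometry's own level? For the first single point, going from B3LYP-D3(BJ)/def2-SVP to B3LYP/6-31G(d)//B3LYP-D3(BJ)/def2-SVP, in electronic energy in the gas phase, moves the barrier, counted from the reactant at its lowest located minimum, by 0.3 kcal/mol: the two values count as about the same. As for the dispersion term, at B3LYP-D3(BJ)/def2-SVP, in electronic energy, the D3(BJ) dispersion term lowers the barrier, counted from the reactant at its lowest located minimum, by 1.2 kcal/mol. What does a change of basis set alone do? Going from B3LYP-D3(BJ)/def2-SVP to B3LYP-D3(BJ)/6-31G(d)//B3LYP-D3(BJ)/def2-SVP, in electronic energy in the gas phase, moves the barrier, counted from the reactant at its lowest located minimum, by 0.9 kcal/mol: the two values count as about the same. And the two remaining levels? Going from B3LYP-D3(BJ)/def2-SVP to M06-2X/6-311+G(d,p)//B3LYP-D3(BJ)/def2-SVP, in electronic energy in the gas phase, raises the barrier, counted from the reactant at its lowest located minimum, by 7.5 kcal/mol. Finally, going from B3LYP-D3(BJ)/def2-SVP to ωB97M-V/def2-TZVP//B3LYP-D3(BJ)/def2-SVP, in electronic energy in the gas phase, raises the barrier, counted from the reactant at its lowest located minimum, by 7.4 kcal/mol.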